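The forecaster pictured a concerted retro-cycloaddition at first sight of the structures. It reasoned that molecular nitrogen would leave a bicyclic framework in a single kinetic step.

What do the structures themselves say? The step is `C[C@@]1(C2CC2)C[C@:3]2(C)[N:5]=[CH:2][C@H:4]1[N:6]=[N:9]2>>C[C@@]1(C2CC2)C[C:3](C)=[N:5][CH:2]=[CH:4]1.[N:6]#[N:9]`. C3 and C4 are the two bridgeheads of the cage. One bridge is the imine of N5 and C2, a second is the azo unit of N6 and N9, and the third is made of a methylene group and a quaternary carbon carrying a methyl and a cyclopropyl group. C3 carries a methyl group of its own, and C4 carries a hydrogen. C3-N9 and N6-C4 break. N9-N6 rises to a triple bond and leaves as molecular nitrogen. C3-N5 rises to a double bond, C4-C2 rises to a double bond, and C2-N5 drops to a single bond. What stays behind is a six-membered ring.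

Which of the two breaking bonds should stretch further? The forecaster reasoned that C3 is a fully substituted carbon next to the imine nitrogen N5. It argued that electron deficiency or radical character would be well accommodated there by the methyl group and by the adjacent double bond. To the forecaster, C4 could expect only weak help from the cyclopropyl group one atom removed. The forecaster expected both bonds to be stretched at the transition state, with C3-N9 noticeably the longer of the two.

What should the transition state look like as a whole? The forecaster concluded that its geometry would be central.

And how high should the barrier be? The forecaster assumed that bicyclic azo compounds of this kind would lose nitrogen within a common range of barriers. It reasoned that the emerging conjugated ring and the substitution at C3 should place this case near the lower edge of that range.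

What does the calculation say about the height? Unless something else is named, an energy here is an electronic energy at ωB97M-V/def2-TZVP on geometries from B3LYP-D3(BJ)/def2-SVP in the gas phase, and a barrier is counted from the reactant at its lowest located minimum. The barrier in electronic energy above the reactant at its lowest located minimum in the gas phase, always with the saddle point and the minima on both sides as optimised at B3LYP-D3(BJ)/def2-SVP, comes to 8.9 kcal/mol at B3LYP-D3(BJ)/def2-SVP, 7.5 kcal/mol at B3LYP-D3(BJ)/def2-TZVP, 11.5 kcal/mol at PBE0-D3(BJ)/def2-TZVP, 13.8 kcal/mol at ωB97X-D/def2-SVP and 12.5 kcal/mol at ωB97M-V/def2-TZVP. The blind forecast of 31.0 kcal/mol for the barrier in electronic energy above the reactant at its lowest located minimum at ωB97M-V/def2-TZVP//B3LYP-D3(BJ)/def2-SVP in the gas phase came out 18.5 kcal/mol too high. The whole step comes with a -35.7 kcal/mol reaction energy in electronic energy between the separate, relaxed molecules of the two sides at ωB97M-V/def2-TZVP//B3LYP-D3(BJ)/def2-SVP in the gas phase.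

How far have the two bonds stretched at the saddle point? On the side of C3, the path runs from C3-N9 measuring 1.52 Å at the reactant end of the path to C3-N9 measuring 1.80 Å at the transition state. The forecast of 2.25 Å for C3-N9 came out 0.45 Å too long. On the side of C4, the path runs from N6-C4 measuring 1.52 Å at the reactant end of the path to N6-C4 measuring 1.84 Å at the transition state. The forecast of 2.05 Å for N6-C4 came out 0.21 Å too long.

How far along is the transition state in its bonding? The bond orders are of Wiberg's kind, in the IAO basis and the charges are IAO charges, at B3LYP-D3(BJ)/def2-SVP. The two breaking bonds stand at a C3-N9 bond order of 0.57 at the transition state and an N6-C4 bond order of 0.57. The departing pair of nitrogens shows an N9-N6 bond order of 2.33. In the ring that stays, the saddle point shows a C3-N5 bond order of 1.24, a C4-C2 bond order of 1.24 and a C2-N5 bond order of 1.58. C3-N9 has covered 37% of the way to its product bond order, and N6-C4 has covered 38% of the way to its product bond order. The saddle point has a synchronicity of 0.98 at the transition state. The two breaking bonds have made 38% of their change in bond order on average at the transition state. The blind forecast that the transition state would be central does not hold: this is an early transition state.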